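`C[C:5]#[N+:4][CH2-:8].C[C:6](C1CC1)=[CH2:3]>>C[C:5]1=[N:4][CH2:8][C@@:6](C)(C2CC2)[CH2:3]1`

`C[C:5]#[N+:4][CH2-:8].C[C:6](C(F)(F)F)=[CH2:3]>>C[C:5]1=[N:4][CH2:8][C@@:6](C)(C(F)(F)F)[CH2:3]1`

Taken from left to right as drawn, the one reaction is a 1,3-dipolar cycloaddition of a nitrile ylide to an alkene and so is the other.

One swap between the two drawings: the cyclopropyl member has a cyclopropyl group on C6, and the trifluoromethyl member has a trifluoromethyl group on C6. Left-hand side, both members: the nitrile ylide, with a methyl group on C5, the formal positive charge on N4 and the formal negative charge on C8, and next to it an alkene whose terminal methylene is C3 and whose other end, C6, carries a methyl group and the varied group. The cyclopropyl member's alkene is `[CH2:3]=[C:6](C)C1CC1`, the trifluoromethyl member's `[CH2:3]=[C:6](C)C(F)(F)F`. Right-hand side: one neutral molecule, `C[C:5]1=[N:4][CH2:8][C@@:6](C)(C2CC2)[CH2:3]1` for the cyclopropyl member and `C[C:5]1=[N:4][CH2:8][C@@:6](C)(C(F)(F)F)[CH2:3]1` for the trifluoromethyl member, each with a five-membered ring running C5, N4, C8, C6, C3. Two bonds form, the same in both members: C5-C3 and C8-C6. The C3-C6 double bond drops to a single bond, and the carbon-nitrogen triple bond at C5 is a double bond on the right-hand side. The formal charges are gone. The changed group sits directly on C6, an atom whose bonds change, on both sides of each reaction.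

Lower means more negative or less positive, and a lower member is named only where the two differ by more than 1.0 kcal/mol; neither the level nor the medium changes: each number is a reaction energy at B3LYP-D3(BJ)/def2-SVP in the gas phase; both reaction energies are defined alike: the difference between the separate, relaxed molecules of the two sides, with the left-hand side subtracted; the structures of reactants and products were optimised once, at B3LYP-D3(BJ)/def2-SVP, and their harmonic frequencies come from that level too; a molecule's zero-point-corrected energy takes in, beside the electronic energy, the energy that its harmonic vibrations keep at absolute zero.

In electronic energy the cyclopropyl member shows a reaction energy of -69.4 kcal/mol, the trifluoromethyl member one of -74.1 kcal/mol, so that the trifluoromethyl member lies 4.7 kcal/mol lower.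

The reaction energies in the zero-point-corrected energy are -63.6 kcal/mol (the cyclopropyl member) and -68.3 kcal/mol (the trifluoromethyl member); the two differ by 4.7 kcal/mol, with the trifluoromethyl member the lower.

On paper, the trifluoromethyl member's reaction forwards and the cyclopropyl member's backwards add up to an exchange, whose energy is the trifluoromethyl member's reaction energy less the cyclopropyl member's.

The shifts from electronic energy to the zero-point-corrected energy are +5.8 kcal/mol (the cyclopropyl member) and +5.8 kcal/mol (the trifluoromethyl member): the difference stays at -4.7 kcal/mol, the same to the tenth.

In this class, where 149 pairs of 176 reactions are counted, this change of the kind of energy shifts a reaction energy by 6.2 kcal/mol and the difference within a pair by 0.2 kcal/mol, median sizes; in eight pairs out of ten the difference changes by at most 0.5 kcal/mol; a lower member can be named in electronic energy in 115 pairs: in the zero-point-corrected energy the same member is lower in 112, the other in none, and the call is too close in 3; this pair was itself counted.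

If the pair is a new one of this class, the difference in electronic energy serves as the estimate in the zero-point-corrected energy, to within 0.5 kcal/mol eight times out of ten; the lower member stays the lower in 112 of 115 pairs that can be ranked; single reaction energies are shifted at least twice as much, 6.2 kcal/mol against 0.2 kcal/mol in the median; the accuracy of the harmonic treatment is not what these counts test.

The rule holds exactly here: the difference is the same to the tenth at both settings; the ranking is the same both times: the trifluoromethyl member lies lower in electronic energy and in the zero-point-corrected energy.

How often such an estimate holds was counted on some computed cases of the class; for further cases it may hold less often.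

With the geometries unchanged, a better level, ωB97M-V/def2-TZVP, gives electronic reaction energies of -76.7 kcal/mol for the cyclopropyl member and -80.8 kcal/mol for the trifluoromethyl member.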